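`COC(=O)c1ccc([CH2:4][S:2][S@@:5](C)=[O:3])cc1`

The ring in which the bonds change has five atoms, H4, C4, S2, S5 and O3, and it belongs to the step `COC(=O)c1ccc([CH2:4][S:2][S@@:5](C)=[O:3])cc1>>COC(=O)c1ccc([CH:4]=[S:2])cc1.C[S:5][OH:3]`. The step drawn here, read from left to right, is a syn elimination of a thiosulfinate over five centres, giving a thiocarbonyl compound and a sulfenic acid.

On the left of the arrow, C4 is a methylene carbon: it carries H4, one further hydrogen, S2 and a benzene ring, and that benzene ring bears an ester group para to C4. S2 is bound to S5. S5 carries a methyl group and O3, which is drawn double to it. On the right of the arrow stand two separate molecules. In the thiocarbonyl compound, C4 is doubly bound to S2. In the sulfenic acid, the methyl group is bound to S5, S5 to O3 and O3 to the former H4.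

One bond forms and two break as drawn: H4-O3 forms, H4-C4 breaks and S2-S5 breaks. C4-S2 rises to a double bond, and S5-O3 drops to a single bond. H4 moves from C4 to O3, and S2 parts from S5. S5 keeps its methyl group and O3, and C4 keeps its benzene ring and the further hydrogen.

What follows is electronic energy at B3LYP-D3(BJ)/def2-SVP in the gas phase wherever nothing else is named, with each barrier counted from the minimum at the reactant end of the path. Charges are IAO charges and bond orders are Wiberg bond orders in the IAO basis.

Look at H4 between C4 and O3, and at S2-S5 beside them: 25% into the stretch of the path in which the bonds change, the electronic energy at B3LYP-D3(BJ)/def2-SVP in the gas phase stands at 6.6 kcal/mol above the minimum at the reactant end of the path; H4-O3 is 1.68 Å long (bond order 0.12), H4-C4 is 1.13 Å long (0.80), S2-S5 is 2.45 Å long (0.63).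

Where does the transition state lie on the way? The transition state comes at 49% of the stretch of the path in which the bonds change. And judged by the bonds themselves? Judged by how far the bond changes have come at the transition state, 51% on average (under 40% early, over 60% late), the transition state is central; the per cent of the stretch says where it lies on the way, which is another measure.

How high does it stand? The climb to it comes to a barrier of 13.5 kcal/mol in electronic energy above the minimum at the reactant end of the path at B3LYP-D3(BJ)/def2-SVP in the gas phase. Beside that figure stands a barrier of 23.9 kcal/mol in electronic energy above the minimum at the reactant end of the path at ωB97M-V/def2-TZVP//B3LYP-D3(BJ)/def2-SVP in the gas phase.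

How far have H4-O3, H4-C4 and S2-S5 come at the highest point of the path? 49% into the stretch of the path in which the bonds change, the electronic energy at B3LYP-D3(BJ)/def2-SVP in the gas phase stands at 13.5 kcal/mol above the minimum at the reactant end of the path; H4-O3 is 1.24 Å long (bond order 0.44), H4-C4 is 1.36 Å long (0.44), S2-S5 is 2.54 Å long (0.45).

Do H4-C4 and H4-O3 change together or one after the other? Along the path H4-C4 and H4-O3 change together. H4-C4 reaches half of its change at 48% of the stretch of the path in which the bonds change, and H4-O3 reaches half of its change at 49% of that stretch. At the transition state, H4-C4 and H4-O3 are about equally far along.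

And where does S2-S5 stand on that scale? S2-S5 reaches half of its change at 50% of the stretch of the path in which the bonds change.

Look again at H4-O3 and S2-S5: 75% into the stretch of the path in which the bonds change, the electronic energy at B3LYP-D3(BJ)/def2-SVP in the gas phase stands at 6.9 kcal/mol above the minimum at the reactant end of the path; H4-O3 is 1.00 Å long (bond order 0.75), H4-C4 is 1.80 Å long (0.11), S2-S5 is 2.65 Å long (0.25). The point at 75% of that stretch is not the path's end: its energy stands 3.6 kcal/mol above the minimum at the product end of the path. The step has a 3.3 kcal/mol reaction energy in electronic energy between the minima at the two ends of the path at B3LYP-D3(BJ)/def2-SVP in the gas phase. The def2-SVP basis is too small for the bonds of oxidised sulfur. With the geometries unchanged, a better level, ωB97M-V/def2-TZVP, gives this step a reaction energy of +14.5 kcal/mol.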